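`[BH3-:8][NH3+:5].COC[C:9](c1ccc(F)cc1)=[O:4]>>[BH2:8][NH2:5].COC[C@@H:9](c1ccc(F)cc1)[OH:4]`

`[BH3-:8][NH3+:5].CCC[C:9](COC)=[O:4]>>[BH2:8][NH2:5].CCC[C@@H:9](COC)[OH:4]`

The two reactions shown share their class: either one, taken from left to right as drawn, is a transfer of two hydrogens from an amine borane to a carbonyl group.

Same in the 4-fluorophenyl member and the propyl member: the left-hand side holds one amine borane, drawn with a formal negative charge on B8 and a formal positive charge on N5, and one ketone whose carbonyl group is C9 and O4, with a methoxymethyl group on C9. The right-hand side holds the boron-nitrogen molecule that remains of the amine borane, drawn without formal charges, and the alcohol from the ketone. Two bonds form: H5-O4 and H8-C9. Two break: H5-N5 and B8-H8. C9-O4 drops to a single bond. C9 has three neighbours on the left and four on the right, and it is drawn as a stereocentre there.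

The one group changed is the other substituent on C9. In the 4-fluorophenyl member it is a 4-fluorophenyl ring, bonded to C9 through a ring carbon, with the fluorine at the para position, further off from the atoms whose bonds change. In the propyl member it is a straight propyl chain, bonded to C9 through its methylene end. On both sides of each reaction, this group sits directly on C9, one of the atoms whose bonds change.

In the solvent model no structure is relaxed again: reactants and products stand as optimised in the gas phase; lower means further towards the negative; at 1.0 kcal/mol or less apart, two reaction energies are too close to call; either member's reaction energy is a difference between the separate, relaxed molecules of the two sides: right-hand side less left-hand side; what is compared throughout is the electronic reaction energy at B3LYP-D3(BJ)/def2-SVP.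

In the gas phase the reaction energy of the 4-fluorophenyl member is -17.6 kcal/mol and that of the propyl member -20.8 kcal/mol: the propyl member is lower in reaction energy by 3.2 kcal/mol.

The reaction energies in a conductor-like polarizable continuum model of toluene are -11.9 kcal/mol (the 4-fluorophenyl member) and -14.4 kcal/mol (the propyl member), so that the propyl member lies 2.5 kcal/mol lower.

The difference, the propyl member's reaction energy less the 4-fluorophenyl member's, is what a formal exchange would cost or give: the propyl member's reaction forwards together with the 4-fluorophenyl member's backwards.

The shifts from the gas phase to the conductor-like model of toluene are +5.7 kcal/mol (the 4-fluorophenyl member) and +6.4 kcal/mol (the propyl member); that takes the difference from -3.2 kcal/mol to -2.5 kcal/mol: a change of 0.7 kcal/mol.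

For 271 pairs from 249 reactions of the class, by size, reaction energies shift by 5.8 kcal/mol in the median and differences change by 0.4 kcal/mol; eight in ten differences change by no more than 0.7 kcal/mol; a lower member can be named in the gas phase in 198 pairs: in the conductor-like model of toluene the same member is lower in 190, the other in none, and the call is too close in 8; that count includes this pair.

In the case of one more pair from this class, the difference in the gas phase serves as the estimate in the conductor-like model of toluene, to within 0.7 kcal/mol eight times out of ten; in 190 of the 198 ranked pairs the lower member stays the same; one reaction energy alone shifts by 5.8 kcal/mol in the median, at least double the 0.4 kcal/mol of a difference; the counts compare one setting with the other and give no verdict on the continuum model.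

Carried over unchanged, this pair's difference would be off by 0.7 kcal/mol, within the 0.7 kcal/mol allowed; and the propyl member keeps the lower reaction energy from the gas phase to the conductor-like model of toluene.

How often such an estimate holds was counted on some computed cases of the class; for further cases it may hold less often.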